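How high is the barrier for this step? Here is the ketone with the iridium hydride complex: `Clc1ccc(-c2nnc(CC[C:5](c3ccccc3)=[O:2])o2)cc1.[IrH+:1]<-1<-2<-3<-45(<-[NH2:3]CC[N:6]5S(=O)(C)=O)<-[c-]5(C)[c]1(C)[c]4([c]2(C)[c]53C)C>>Clc1ccc(-c2nnc(CC[C@H:5](c3ccccc3)[OH:2])o2)cc1.[Ir+:1]1<-2<-3<-4<-5(<-[c]6([c]2(C)[c]5([c]3(C)[c-]46C)C)C)[N:6](S(C)(=O)=O)CC[NH:3]1`. What happens here is the reduction of a carbonyl group by an iridium hydride and the amine bound beside it. As the drawing has it, C5-H1 and O2-H3 form while Ir1-H1 and N3-H3 break. Geometries and energies are those of a neural network potential named OrbMol v2. The ligands on Ir1 at the start include pentamethylcyclopentadienyl and a mesylated ethylenediamine. On the metal, H1 sits directly on Ir1, N3 carries H3, and the sulfonyl group sits on N6. In the ketone, C5 carries O2, a phenyl ring and a carbon chain that runs to an oxadiazole ring with a chlorophenyl group at its far side. The whole is neutral, as the charges drawn on the metal and on its ring cancel. This is a single step of the cycle, from a complex taken as already formed. The two molecules lie together as a single complex at the start and at the end.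

The forecaster was given the drawing, the kind of step, the method and a note on the starting form, and no number. The forecaster reasoned that the strongly donating ring on Ir1 made H1 rich and fairly easy to deliver, while the sulfonyl group on N6 pulled electrons and made H3 on N3 more acidic. It placed O2 hydrogen-bonded to H3 already in the first minimum and kept that contact along the path, so the count began from a stabilised complex. It pictured a transfer outside the inner sphere of the metal, in one concerted but uneven step, with H1 moving first to C5 and H3 lagging on N3 until alkoxide character on O2 pulled it across. The phenyl group on C5 was judged to add some hindrance and lose its conjugation, yet to help with developing charge, and the remote oxadiazole chain counted for little, which pointed to a modest barrier. For the energy change it set the two new bonds against the loss of the strong Ir1-H1 bond and the conjugation, let nitrogen-to-metal donation and a likely hydrogen bond from the new alcohol to N3 rescue the amido product, and settled on a slightly uphill result. At the saddle point it pictured Ir1-H1 stretched and H1 in a moderately central place between Ir1 and C5.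

Now the calculation, geometry first. At the saddle point the hydride lies nearer to carbon than to the metal but still bridges both, and the proton is on the move. In the first minimum Ir1-H1 is 1.61 Å, at the transition state 1.94 Å. The guess of 1.74 Å for Ir1-H1 at the transition state was 0.20 Å too short. C5-H1 is 1.21 Å at the saddle point and 1.10 Å in the second minimum. On C5-H1 in the transition structure the forecaster said 1.52 Å, which is 0.31 Å too long. In the first minimum N3-H3 is 1.02 Å, at the saddle point 1.12 Å. In the second minimum O2-H3 is 0.99 Å. No length is given for O2-H3 in the transition state, where the method is less sure. At the saddle point the angle N3-H3-O2 comes to 164°. O2-C5 passes from 1.22 Å through 1.32 Å in the transition structure to 1.41 Å. Ir1-N3 runs from 2.16 Å through 2.11 Å at the saddle to 2.00 Å, and Ir1-N6 passes from 2.12 Å in the first minimum to 2.07 Å at the saddle point and to 2.00 Å in the second minimum. OrbMol v2 aims to copy ωB97M-V/def2-TZVPD; a small network trained at this level on like steps corrected the electronic energies. On to the energies. The zero is the first minimum, in gas-phase electronic energy. The step has to clear a 19.1 kcal/mol barrier. The start is one located arrangement of the partners, in one conformer, which need not be the lowest. The guess for the barrier, 10.0 kcal/mol, ended up 9.1 kcal/mol too low. The end lies 6.8 kcal/mol above the start. On the end minus the start the forecaster said 3.0 kcal/mol, which is 3.8 kcal/mol too low. Zero-point energy is missing from the electronic energies, and a hydrogen moves in this step.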